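In `CC(=O)[CH:8]=[N+:7]=[N-:4].COC[C:1]1=[CH:2]CCC1>>COC[C@:1]12CCC[C@H:2]1[N:4]=[N:7][C@@H:8]2C(C)=O`, the diazo carbon C8 carries an acetyl group and one hydrogen, and N4 is the terminal nitrogen of the diazo unit. On the alkene, C1 carries the methoxymethyl group and a ring methylene, and C2 carries one hydrogen and a ring methylene. The step drawn here, read from left to right, is a 1,3-dipolar cycloaddition of a diazo compound to an alkene. Two bonds form, C8-C1 and N4-C2. C8-N7 drops to a single bond, and C1-C2 drops to a single bond. At the transition state the reacting atoms form a ring of five atoms, with the acetyl group s-trans.

From the structures one would expect the acetyl group to make the diazo compound a weak nucleophilic partner. The forecaster reasoned that the alkene would offer no activation by an acceptor and that the frontier orbital match would be mediocre. Placing C8 with its acetyl group on the more substituted carbon C1 should raise the barrier further. The forecaster expected the s-trans acetyl group to add no great penalty. The forecaster expected two new sigma bonds in place of a carbon-carbon pi bond to make the step strongly downhill. It reasoned that the quaternary carbon at C1, the two fused rings and the lost conjugation of the acetyl group would temper that release of energy.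

What follows is electronic energy at ωB97M-V/def2-TZVP on geometries from B3LYP-D3(BJ)/def2-SVP in the gas phase, with each barrier counted from the separated molecules, wherever nothing else is named. The calculation gives the step a barrier of 19.8 kcal/mol at ωB97M-V/def2-TZVP//B3LYP-D3(BJ)/def2-SVP in the gas phase, in electronic energy, above the separated molecules. The blind forecast of 22.0 kcal/mol for the barrier in electronic energy above the separated molecules at ωB97M-V/def2-TZVP//B3LYP-D3(BJ)/def2-SVP in the gas phase was 2.2 kcal/mol too high. A second starting point is the complex that the two molecules form. The same saddle point then has a barrier of 25.1 kcal/mol at ωB97M-V/def2-TZVP//B3LYP-D3(BJ)/def2-SVP in the gas phase, in electronic energy, above the complex of the two partners. The distance between the two zeros can also be read on the level of the geometries. Counted from the complex of the two partners the barrier in electronic energy at B3LYP-D3(BJ)/def2-SVP in the gas phase is 7.6 kcal/mol higher than counted from the separated molecules. One caution: in a basis of this size each partner borrows the other's basis functions once the two are close, which lowers the complex and the transition state by a few kcal/mol against the separated molecules (basis-set superposition). The same structures can then be taken through other levels. Level after level on the same structures (the saddle point and the minima on both sides, from B3LYP-D3(BJ)/def2-SVP), the barrier in electronic energy above the separated molecules in the gas phase reads 15.0 kcal/mol at B3LYP-D3(BJ)/def2-SVP, 24.9 kcal/mol at B3LYP/6-31G(d), 17.0 kcal/mol at M06-2X/6-31G(d), 14.7 kcal/mol at PBE0-D3(BJ)/def2-SVP and 19.8 kcal/mol at ωB97M-V/def2-TZVP. Going from B3LYP-D3(BJ)/def2-SVP to B3LYP/6-31G(d)//B3LYP-D3(BJ)/def2-SVP, in electronic energy in the gas phase, raises the barrier, counted from the separated molecules, by 9.9 kcal/mol, and going from B3LYP-D3(BJ)/def2-SVP to M06-2X/6-31G(d)//B3LYP-D3(BJ)/def2-SVP, in electronic energy in the gas phase, raises the barrier, counted from the separated molecules, by 2.0 kcal/mol. Going from B3LYP-D3(BJ)/def2-SVP to PBE0-D3(BJ)/def2-SVP//B3LYP-D3(BJ)/def2-SVP, in electronic energy in the gas phase, moves the barrier, counted from the separated molecules, by 0.3 kcal/mol: the two values count as about the same. The medium is the last thing to vary. At B3LYP-D3(BJ)/def2-SVP, in electronic energy, the SMD (solvation model based on density) continuum model of acetonitrile in place of the gas phase moves the barrier, counted from the separated molecules, by 0.7 kcal/mol: the two values count as about the same. At B3LYP-D3(BJ)/def2-SVP, in electronic energy, a conductor-like polarizable continuum model of toluene in place of the gas phase moves the barrier, counted from the separated molecules, by 0.6 kcal/mol: the two values count as about the same, and at B3LYP-D3(BJ)/def2-SVP, in electronic energy, the SMD (solvation model based on density) continuum model of toluene in place of the gas phase raises the barrier, counted from the separated molecules, by 1.1 kcal/mol.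

The path ends in the product. The step has a reaction energy of -24.6 kcal/mol at ωB97M-V/def2-TZVP//B3LYP-D3(BJ)/def2-SVP in the gas phase, in electronic energy, between the minima at the two ends of the path. The same path also has a reaction energy of -16.7 kcal/mol at B3LYP-D3(BJ)/def2-SVP in the gas phase, in electronic energy, between the minima at the two ends of the path. The two sides show a reaction energy of -36.9 kcal/mol at ωB97M-V/def2-TZVP//B3LYP-D3(BJ)/def2-SVP in the gas phase, in electronic energy, between the separate, relaxed molecules of the two sides. The blind forecast of -28.0 kcal/mol for the reaction energy in electronic energy between the separate, relaxed molecules of the two sides at ωB97M-V/def2-TZVP//B3LYP-D3(BJ)/def2-SVP in the gas phase was 8.9 kcal/mol too high.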